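Read the drawing with me, starting at the two reacting carbons in `C[C:1](O)=[O:8].N[C:4](=O)[OH:3]>>C[C:1](O)([O:8][C:4](N)=O)[OH:3]`: C1 carries a methyl group, a hydroxyl group and a double-bonded oxygen, and C4 carries an amino group, a double-bonded oxygen and a hydroxyl group. Sorted by what happens to the bonds, this step stands with steps that start from two molecules, from a public data set, recomputed alike, in which likewise two carbon-oxygen bonds form, a carbon-oxygen bond breaks and a carbon-oxygen double bond becomes a single bond. Membership goes by the changing bonds and by which of them share an atom, not by what else the molecules bear; the largest member has 10 non-hydrogen atoms. What are these two molecules? On the left you have acetic acid, whose carbonyl oxygen is O8. On the right you have carbamic acid, whose hydroxyl oxygen is O3. Which bonds change between them? Follow O3 and you see it change partners: C1-O3 forms and C4-O3 breaks. Now follow O8, which takes up a bond to the other carbon: O8-C4 forms, and C1-O8 drops to a single bond. Where do the reacting atoms stand at the saddle point? C1, O3, C4 and O8 form a ring of four atoms there. And what is new in the product? You now find O8 as a single oxygen bridge between the two carbons. C1 bears the methyl group, two hydroxyl groups and that bridge, and C4 bears the amino group, its carbonyl oxygen and the same bridge. Both barriers are electronic energies in the gas phase, counted from the separated molecules, on geometries from B3LYP-D3(BJ)/def2-SVP. From B3LYP/def2-SVP to B3LYP-D3(BJ)/def2-SVP this step's barrier goes from 53.7 kcal/mol to 49.3 kcal/mol: by -4.4 kcal/mol. Of its class 102 steps are computed alike: for them that move has a median of -4.5 kcal/mol, and eight of ten lie between -6.0 kcal/mol and -3.7 kcal/mol: this step lies inside that span. For a next step of this class computed alike, add the class's median to its barrier at B3LYP/def2-SVP and allow 1.5 kcal/mol either way for the barrier at B3LYP-D3(BJ)/def2-SVP: it held in eight of ten or more of these steps. Left as it stands, this step's 53.7 kcal/mol at B3LYP/def2-SVP lies 4.4 kcal/mol from its barrier at B3LYP-D3(BJ)/def2-SVP; with the median added the sum reads 49.2 kcal/mol and misses by 0.1 kcal/mol: within the allowance. This step is one of the 102 steps counted.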